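The forecaster had the two drawn structures, the list of bonds that change, the method and the medium. It had no geometry, no energy and no charge from the calculation. To fix names: partner A is `COC(=O)[C:1](C)=[N+:4]=[N-:5]`, which bears C1, N4 and N5, and partner B is `[CH:6]#[C:3]Cl`, which bears C3 and C6. The whole step, with labels, is `COC(=O)[C:1](C)=[N+:4]=[N-:5].Cl[C:3]#[CH:6]>>COC(=O)[C@:1]1(C)[N:4]=[N:5][C:3](Cl)=[CH:6]1`.

What anyone can read off the drawing is this. C1 carries the methyl group and the ester group and is joined to N4, which is joined to the terminal nitrogen N5. In the other molecule C3 carries the chlorine and C6 carries the hydrogen. C1-C6 forms and N5-C3 forms, and the product is a ring of five atoms with a quaternary carbon at C1.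

The forecaster reasoned that C1 is the nucleophilic end of the three-atom unit, and it thought that N5 is the electrophilic end. It reasoned that the chlorine leaves C3 somewhat positive, and that C6 would be the carbon readier to meet C1. The forecaster argued that the carbon-carbon contact drives the approach, so it expected that contact to be the tighter of the two at the saddle point, with both contacts expected to be long still. It reasoned that bending two linear units and building the quaternary centre should cost energy. The forecaster judged that trading two pi bonds for two sigma bonds would release a good deal of energy, so the saddle point should come before the midpoint of the path. For the barrier the forecaster pictured a start from the complex of the two molecules, and it assumed that part of the price of bringing them together would already be paid there.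

Now the optimised saddle point, where the reacting atoms form a ring of five atoms. The carbon-carbon contact comes out as C1-C6 measuring 2.24 Å at the transition state. The forecast of 2.25 Å for C1-C6 is 0.01 Å longer than the calculated value and counts as a hit. The nitrogen-carbon contact appears as N5-C3 measuring 2.29 Å. On this second distance, the forecast of 2.55 Å for N5-C3 is 0.26 Å longer than the calculated value.

How far have the new bonds come at that point? A word on the bookkeeping: the charges are IAO charges and the bond orders are of Wiberg's kind, in the IAO basis, at B3LYP-D3(BJ)/def2-SVP. By that count, C1-C6 stands at 29% of its change in bond order at the transition state, and N5-C3 stands at 23% of its change in bond order. Over the pair, the two forming bonds have made 26% of their change in bond order on average. As to where the saddle point sits on the path, the blind forecast that the transition state would be early holds: this is an early transition state.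

That leaves the height of the climb. The convention: energies are given in free energy (low modes after Grimme, 1 M) at ωB97M-V/def2-TZVP//B3LYP-D3(BJ)/def2-SVP in the gas phase, unless something else is named, and a barrier is counted from the complex of the two partners. The calculation finds a barrier in free energy (low modes after Grimme, 1 M) above the complex of the two partners at ωB97M-V/def2-TZVP//B3LYP-D3(BJ)/def2-SVP in the gas phase that comes to 22.9 kcal/mol. Against that number, the blind forecast of 23.0 kcal/mol for the barrier in free energy (low modes after Grimme, 1 M) above the complex of the two partners at ωB97M-V/def2-TZVP//B3LYP-D3(BJ)/def2-SVP in the gas phase lies 0.1 kcal/mol over the calculated value and counts as a hit.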